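`[H]/N=[CH:8]\[C@@H:9](C)C/[C:2](C)=[N:6]\O`

The forecaster thought first of a migration: the imine carbon C8 would leave C9 and be handed to the oxime nitrogen N6. It reasoned that the methylene tether would make C9 close onto C2 in the same event. The structures themselves say what has to happen. In the reactant `[H]/N=[CH:8]\[C@@H:9](C)C/[C:2](C)=[N:6]\O` the carbon C8 of the imine group is bonded to C9, which carries a methyl group and is joined through one methylene carbon to the oxime carbon C2. In the product `[H]/N=[CH:8]\[N:6](O)[C@@:2]1(C)C[C@@H:9]1C` C8 stands on N6, which keeps its hydroxyl group, and C9, the methylene carbon and C2 make up a three-membered ring. So C9-C8 breaks, C8-N6 forms, C9-C2 forms, and C2-N6 drops to a single bond.

The forecaster pictured a four-centre arrangement of C9, C8, N6 and C2, in which all three bonds would be partly made or unmade at once. It reasoned that a migrating carbon would have to bridge two atoms with poor overlap, so that the barrier should be large. The forecaster thought that the π system of the imine group on C8 could ease the reorganisation somewhat. It argued that the product would pay for its small ring and would give up the conjugation of the oxime. From that cost the forecaster inferred that the transition state would be late, with the ring substantially closed. The new bond to nitrogen was expected to be already short at that point, and the ring-closing carbon-carbon contact was expected to be the longer of the two.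

The optimised saddle point, in which the reacting atoms form a ring of four atoms, has a single imaginary frequency of 783i cm-1. The geometry comes before any energy. Between the migrating carbon and the nitrogen, the structure shows C8-N6 measuring 1.85 Å at the transition state, against C8-N6 measuring 1.38 Å at the product end of the path. For this distance, the blind forecast of 1.85 Å for C8-N6 at the transition state came out exactly right, which counts as a hit. Across the closing ring the calculation finds C9-C2 measuring 2.07 Å, to be set beside C9-C2 measuring 1.52 Å at the product end of the path. The blind forecast of 2.05 Å for C9-C2 at the transition state came out 0.02 Å too short, which counts as a hit. The bond that is given up appears as C9-C8 measuring 2.22 Å, where the starting structure has C9-C8 measuring 1.52 Å at the reactant end of the path.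

How far has each bond come at this geometry? A convention is needed here: by bond order is meant the Wiberg bond order in the IAO basis, by charge the IAO charge, at B3LYP-D3(BJ)/def2-SVP. On that scale the saddle point has C8-N6 with a bond order of 0.45 at the transition state, C9-C2 with a bond order of 0.27 and C9-C8 with a bond order of 0.33. The former double bond of the oxime is found as C2-N6 with a bond order of 1.23. Expressed as progress, C9-C8 stands at 67% of its change in bond order, while C8-N6 stands at 40% of its change in bond order and C9-C2 stands at 29% of its change in bond order. In the average over them, the three forming and breaking bonds have made 45% of their change in bond order on average. On the place of the saddle point along the path, the blind forecast that the transition state would be late does not hold: the transition state is central. The calculation adds that along the path the bonds change in one stage.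

The motion along the imaginary mode can be divided among the same bonds: C8-N6 makes up 55% of the stretching of the three forming and breaking bonds in the imaginary mode, C9-C8 makes up 36% of the stretching of the three forming and breaking bonds in the imaginary mode, and C9-C2 makes up 9% of the stretching of the three forming and breaking bonds in the imaginary mode. The charges at the four centres are best read in pairs. For the carbon that closes the ring, the analysis assigns C9 with a charge of -0.11 e at the reactant end of the path and C9 with a charge of -0.20 e at the transition state. For its partner in the oxime, it assigns C2 with a charge of 0.14 e at the reactant end of the path and C2 with a charge of 0.23 e at the transition state.

What remains is the energy, and for it a second convention applies: energies are given in electronic energy at ωB97M-V/def2-TZVP//B3LYP-D3(BJ)/def2-SVP in the gas phase, unless something else is named, and a barrier is counted from the minimum at the reactant end of the path. Between the two end points, the computed profile gives a reaction energy in electronic energy between the minima at the two ends of the path at ωB97M-V/def2-TZVP//B3LYP-D3(BJ)/def2-SVP in the gas phase that comes to 16.0 kcal/mol. The saddle point itself corresponds to a 96.3 kcal/mol barrier in electronic energy above the minimum at the reactant end of the path at ωB97M-V/def2-TZVP//B3LYP-D3(BJ)/def2-SVP in the gas phase. Against this figure, the blind forecast of 48.0 kcal/mol for the barrier in electronic energy above the minimum at the reactant end of the path at ωB97M-V/def2-TZVP//B3LYP-D3(BJ)/def2-SVP in the gas phase came out 48.3 kcal/mol too low.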